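The case under discussion is the step drawn as `c1csc([C:3]#[N+:2][O-:8])c1.C[C:6](Cl)=[CH2:4]>>C[C@@:6]1(Cl)[C:3](c2cccs2)=[N:2][O:8][CH2:4]1`. On the first partner, C3 carries a thiophene ring and is drawn with a triple bond to N2, which holds a positive formal charge and is joined to O8, which holds a negative one. On the second partner, C6 carries a chlorine atom and a methyl group, and its double bond leads to C4, a methylene end. Two bonds form, C3-C6 and O8-C4, and C6-C4 drops to a single bond. C3-N2 is drawn as a double bond in the product, whose ring has five atoms: C3, N2, O8, C4 and C6.

The step drawn here, read from left to right, is a 1,3-dipolar cycloaddition of a nitrile oxide to an alkene.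

How high is the barrier of this step, and what does any one figure for it stand for? How far does the figure move from one kind of energy to the next? From which zero is it counted?

Energies are given in electronic energy at ωB97M-V/def2-TZVP//B3LYP-D3(BJ)/def2-SVP in the gas phase and a barrier is counted from the separated molecules, unless something else is named. On that footing the step has a barrier of 16.3 kcal/mol at ωB97M-V/def2-TZVP//B3LYP-D3(BJ)/def2-SVP in the gas phase, in electronic energy, above the separated molecules. Zero-point energy is the next term to enter, and with it the step has a barrier of 17.1 kcal/mol at ωB97M-V/def2-TZVP//B3LYP-D3(BJ)/def2-SVP in the gas phase, in electronic energy with zero-point energy, above the separated molecules.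

The enthalpy of activation is the enthalpy of the saddle point minus that of the starting species. The calculation arrives at a barrier of 16.6 kcal/mol at ωB97M-V/def2-TZVP//B3LYP-D3(BJ)/def2-SVP in the gas phase, in enthalpy, above the separated molecules.

What happens on the move to free energy? The step now has a barrier of 29.8 kcal/mol at ωB97M-V/def2-TZVP//B3LYP-D3(BJ)/def2-SVP in the gas phase, in free energy (harmonic, 1 atm), above the separated molecules. Going from electronic energy to free energy (harmonic, 1 atm) at B3LYP-D3(BJ)/def2-SVP in the gas phase raises the barrier, counted from the separated molecules, by 13.5 kcal/mol. The low modes are the next setting to examine, and treated in the manner of Grimme they give a barrier of 30.6 kcal/mol at ωB97M-V/def2-TZVP//B3LYP-D3(BJ)/def2-SVP in the gas phase, in free energy (low modes after Grimme, 1 atm), above the separated molecules. The standard state remains. With the molar standard state, the harmonic treatment has a barrier of 27.9 kcal/mol at ωB97M-V/def2-TZVP//B3LYP-D3(BJ)/def2-SVP in the gas phase, in free energy (harmonic, 1 M), above the separated molecules, and the treatment after Grimme has a barrier of 28.7 kcal/mol at ωB97M-V/def2-TZVP//B3LYP-D3(BJ)/def2-SVP in the gas phase, in free energy (low modes after Grimme, 1 M), above the separated molecules.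

The zero is a separate question. Two partners can be counted from the separated molecules or from the complex that they form. From that complex the step has a barrier of 21.7 kcal/mol at ωB97M-V/def2-TZVP//B3LYP-D3(BJ)/def2-SVP in the gas phase, in electronic energy, above the complex of the two partners. The same complex serves as the zero for a barrier of 23.1 kcal/mol at ωB97M-V/def2-TZVP//B3LYP-D3(BJ)/def2-SVP in the gas phase, in free energy (low modes after Grimme, 1 M), above the complex of the two partners. Counted from the complex of the two partners the barrier in electronic energy at B3LYP-D3(BJ)/def2-SVP in the gas phase is 7.5 kcal/mol higher than counted from the separated molecules. The depth of the complex is no sharp number here: in a double-zeta basis close partners borrow each other's basis functions, and that lowers both the complex and the transition state by a few kcal/mol against the separated molecules.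

Where does the step lead? The path ends with a reaction energy of -33.5 kcal/mol at B3LYP-D3(BJ)/def2-SVP in the gas phase, in electronic energy, between the minima at the two ends of the path. The step also has a reaction energy of -41.9 kcal/mol at ωB97M-V/def2-TZVP//B3LYP-D3(BJ)/def2-SVP in the gas phase, in electronic energy, between the minima at the two ends of the path.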